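Sit where the forecaster sat, with nothing but the drawing in front of you: what comes to mind first on seeing `CCC[C:7]#[C:8][CH2:9][O:2][C:5](OC)=[CH2:3]>>CCC[C:7]([CH2:3][C:5](OC)=[O:2])=[C:8]=[CH2:9]`? The forecaster thought of one cyclic movement of electrons through a single transition state, with no intermediate. As drawn, from left to right, this step is a propargyl Claisen-type [3,3]-sigmatropic rearrangement to an allene.

Read the drawing with me before going on. C5 carries the methoxy group and holds a double bond to C3. C5 is also bonded to O2, and O2 is bonded to C9. C9 is attached to C8, and C8 sits in a triple bond to C7, which bears the propyl chain. On the right of the arrow, C3-C7 is a new bond and O2-C9 is lost. C5-O2 rises to a double bond, C3-C5 drops to a single bond, C9-C8 rises to a double bond and C8-C7 drops to a double bond. C5 ends up in an ester carbonyl, and C7, C8 and C9 form the allene.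

How high should the climb be? The forecaster argued that the methoxy group on C5 would donate electron density and lower the barrier. It reasoned that the alkyne would raise the cost slightly because the linear unit would have to bend toward an allene geometry. The forecaster inferred a figure for the barrier from these two effects.

And what should the transition state look like? The forecaster reasoned that the breaking of O2-C9 would have gone a long way by then. It reasoned that the making of C3-C7 would lag and that the new bond would still be long. The forecaster argued that forming the ester carbonyl would make the step strongly downhill and push the transition state toward the reactant side. The forecaster concluded that the balance of all this would be central.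

Now leave that seat and open the calculation. What does the path look like? The path runs in one stage. Its saddle point carries a single imaginary frequency of 505i cm-1.

How long is the new bond at that point? The optimised structure has C3-C7 at 2.30 Å at the transition state. The forecast of 2.30 Å for C3-C7 turned out exactly right, which counts as a hit. The product side offers a yardstick: C3-C7 at 1.52 Å at the product end of the path.

And the bond that breaks? The path opens with O2-C9 at 1.44 Å at the reactant end of the path, and the saddle point has O2-C9 at 1.74 Å at the transition state. The forecast of 2.00 Å for O2-C9 turned out 0.26 Å too long.

How far have the bonds come? One convention comes first: by bond order is meant the Wiberg bond order in the IAO basis, by charge the IAO charge, at B3LYP-D3(BJ)/def2-SVP. The saddle point has C3-C7 with a bond order of 0.28 at the transition state and O2-C9 with a bond order of 0.56. Around C5 you find C5-O2 with a bond order of 1.28 and C3-C5 with a bond order of 1.47. At the alkyne end you find C9-C8 with a bond order of 1.32 and C8-C7 with a bond order of 2.41. Now the charges on the atoms of the breaking bond. You read O2 with a charge of -0.36 e at the reactant end of the path and O2 with a charge of -0.42 e at the transition state. You read C9 with a charge of -0.05 e at the reactant end of the path and C9 with a charge of -0.10 e at the transition state. In the motion across the saddle point, C3-C7 makes up 43% of the stretching of the two forming and breaking bonds in the imaginary mode, and O2-C9 makes up 57% of the stretching of the two forming and breaking bonds in the imaginary mode. In terms of progress, C3-C7 has made 29% of its change in bond order at the transition state, and O2-C9 has made 39% of its change in bond order. On average the two forming and breaking bonds stand at 34% of their change in bond order, with a synchronicity of 0.85 at the transition state. Where on the path, then, does the saddle point stand? The blind forecast that the transition state would be central does not hold: the transition state is early.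

Now the energies, and their convention: here the level is ωB97M-V/def2-TZVP//B3LYP-D3(BJ)/def2-SVP in the gas phase, energies are told in electronic energy and a barrier is measured from the minimum at the reactant end of the path, save where something else is named. The step as a whole comes to a -39.8 kcal/mol reaction energy in electronic energy between the minima at the two ends of the path at ωB97M-V/def2-TZVP//B3LYP-D3(BJ)/def2-SVP in the gas phase. How much does a surrounding medium move the climb? Going from the gas phase to the SMD (solvation model based on density) continuum model of acetonitrile at B3LYP-D3(BJ)/def2-SVP, in electronic energy, moves the barrier, counted from the reactant at its lowest located minimum, by 0.4 kcal/mol: the two values count as about the same. And how high is the climb itself? Keeping the structures of the saddle point and of the minima on both sides as B3LYP-D3(BJ)/def2-SVP gave them, the barrier in electronic energy above the minimum at the reactant end of the path in the gas phase is 18.5 kcal/mol at B3LYP-D3(BJ)/def2-SVP, 19.6 kcal/mol at B3LYP/6-31G(d), 17.9 kcal/mol at B3LYP-D3(BJ)/def2-TZVP, 23.5 kcal/mol at M06-2X/6-31G(d) and 23.0 kcal/mol at ωB97M-V/def2-TZVP. The blind forecast of 26.0 kcal/mol for the barrier in electronic energy above the minimum at the reactant end of the path at ωB97M-V/def2-TZVP//B3LYP-D3(BJ)/def2-SVP in the gas phase turned out 3.0 kcal/mol too high.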